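Isopropyl member: `CC(C)[N+:4]([B-:3](F)(F)[CH2:7][CH:8]=[CH2:6])=[CH2:9]>>CC(C)[N:4]([B:3](F)F)[CH2:9][CH2:6][CH:8]=[CH2:7]`

1,3-dioxolan-2-yl member: `F[B-:3](F)([CH2:7][CH:8]=[CH2:6])[N+:4](C1OCCO1)=[CH2:9]>>F[B:3](F)[N:4](C1OCCO1)[CH2:9][CH2:6][CH:8]=[CH2:7]`

The two reactions drawn here belong to one class: read from left to right, each is a transfer of the allyl group from boron to the imine carbon within the adduct of an allylborane with an imine, over a ring of six, giving an aminoborane.

One group is swapped, and that's the whole difference: the isopropyl member has an isopropyl group on N4, the 1,3-dioxolan-2-yl member has a 1,3-dioxolan-2-yl group on that same atom. That group is a ring of five atoms with two oxygens, joined to N4 through the ring carbon between them. Reactants first. B3 holds two fluorines, N4 and the allyl chain, and it has the formal minus charge. N4 has the formal plus charge and a double bond to the methylene carbon C9. The allyl chain runs from C7 through C8 to C6, with the double bond between C8 and C6.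

In both reactions C6-C9 forms and C7-B3 breaks. C8-C7 rises to a double bond, while C6-C8 and N4-C9 each drop to a single bond. The reacting ring is B3, C7, C8, C6, C9 and N4. Note the position: the swapped group is on N4, a ring atom that neither gains nor loses a bonded partner, directly next to C9, which gains one, and B3, which loses one.

Products: N4 is neutral, singly bonded to B3, C9 and the swapped group. B3 is neutral and keeps its two fluorines. C9 starts a four-carbon chain ending in the double bond between C8 and C7.

Which barrier is the lower is said only for gaps over 1.0 kcal/mol; the level B3LYP-D3(BJ)/def2-SVP and the gas phase apply to every barrier here; either member's barrier starts from the reactant at its lowest located minimum; no structure is optimised anew for the other kind of energy: geometries and harmonic frequencies are those of B3LYP-D3(BJ)/def2-SVP; 298.15 K and 1 atm, ideal gas, are the conditions of the free energies. The members are compared by their boat transition states, and the chair ones are left out.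

In electronic energy one finds a barrier of 12.5 kcal/mol for the isopropyl member and of 9.7 kcal/mol for the 1,3-dioxolan-2-yl member: the two lie 2.8 kcal/mol apart, and the 1,3-dioxolan-2-yl member has the lower barrier.

For the isopropyl member the barrier in free energy is 14.7 kcal/mol, for the 1,3-dioxolan-2-yl member it is 12.0 kcal/mol: the 1,3-dioxolan-2-yl member has the lower barrier, by 2.7 kcal/mol.

The isopropyl member's barrier moves by +2.2 kcal/mol from electronic energy to free energy, the 1,3-dioxolan-2-yl member's by +2.3 kcal/mol; the gap, the 1,3-dioxolan-2-yl member's barrier less the isopropyl member's, goes from -2.8 kcal/mol to -2.7 kcal/mol: a move of 0.1 kcal/mol.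

For the 101 pairs counted in this class, which 97 reactions make up, 1.6 kcal/mol is the median size of a barrier's move and 0.3 kcal/mol that of a gap's; eight of ten gaps move by 0.7 kcal/mol or less; among the 71 pairs with a called gap in electronic energy the order is the same in free energy for 64, the other way round for none and too close to call for 7; this pair is one of those counted.

As for a further pair of this class, what the gap is in electronic energy serves as the estimate in free energy, and eight of ten stay within 0.7 kcal/mol of that; the barriers themselves move at least twice as far: 1.6 kcal/mol in the median against 0.3 kcal/mol; none of these numbers says how accurate the harmonic treatment is.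

The gap of this pair moves by 0.1 kcal/mol, which lies within the 0.7 kcal/mol that covers eight cases of ten; and the order stands: the lower barrier is the 1,3-dioxolan-2-yl member's in electronic energy and in free energy.

How often such an estimate holds was counted on some computed cases of the class; for further cases it may hold less often.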